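Start at the reactant end of the path, before any bond has started to change, and accept nothing beyond what the drawing shows: `c1ccc([C:7]#[N+:2][S-:1])cc1.Brc1ccc([CH:3]=[CH2:8])cc1>>Brc1ccc([C@@H:3]2[C:7](c3ccccc3)=[N:2][S:1][CH2:8]2)cc1`.

As drawn, from left to right, this step is a 1,3-dipolar cycloaddition of a nitrile sulfide to an alkene.

Read the left side atom by atom. In `c1ccc([C:7]#[N+:2][S-:1])cc1` a phenyl ring stands on C7, C7 is triply bonded to N2, and N2 carries a positive formal charge. S1 is bonded to N2 alone and carries a negative formal charge. In `Brc1ccc([CH:3]=[CH2:8])cc1` a bromophenyl ring stands on C3, and C3 is doubly bonded to C8, the methylene end of the alkene.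

Now the right side. The product `Brc1ccc([C@H:3]2[CH2:8][S:1][N:2]=[C:7]2c2ccccc2)cc1` holds a five-membered ring. Walk round that ring by the labels in the reaction: C3 is joined to C7, C7 to N2, N2 to S1, S1 to C8, and C8 back to C3. Two bonds form: C7-C3 and S1-C8. C3-C8 drops to a single bond. C7-N2 is drawn triple on the left and double on the right. The phenyl ring stays on C7 and the bromophenyl ring stays on C3, which is a stereocentre in the drawing of the product.

A sceptic fixes the terms before accepting any figure: energies are given in electronic energy at B3LYP-D3(BJ)/def2-SVP in the gas phase and a barrier is counted from the complex of the two partners, unless something else is named. Likewise, the bond orders are of Wiberg's kind, in the IAO basis and the charges are IAO charges.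

At a point on the climb, how far apart do C7 and C3 stand, and S1 and C8? At 25% of the stretch of the path in which the bonds change, the electronic energy at B3LYP-D3(BJ)/def2-SVP in the gas phase is 12.1 kcal/mol above the complex of the two partners, with C7-C3 at 2.50 Å (bond order 0.11), S1-C8 at 2.70 Å (0.17).

Where does the transition state lie? The transition state lies at 44% of the stretch of the path in which the bonds change.

What do C7-C3 and S1-C8 show at that very point? At 44% of the stretch of the path in which the bonds change, the electronic energy at B3LYP-D3(BJ)/def2-SVP in the gas phase is 15.1 kcal/mol above the complex of the two partners, with C7-C3 at 2.25 Å (bond order 0.29), S1-C8 at 2.54 Å (0.36).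

How high is the saddle point? The climb comes out as a barrier of 15.1 kcal/mol in electronic energy above the complex of the two partners at B3LYP-D3(BJ)/def2-SVP in the gas phase, with a barrier of 16.1 kcal/mol in electronic energy above the complex of the two partners at ωB97M-V/def2-TZVP//B3LYP-D3(BJ)/def2-SVP in the gas phase beside it.

How far have the two forming bonds come there, judged by their orders? Early or late is judged here by the bond orders: on average the two forming bonds have come 33% of their way at the transition state (early under 40%, late over 60%), which makes it early; the place on the way, in per cent of the stretch, is a second measure. The path has a single stage.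

Beyond the saddle point, how far apart are C7 and C3, and S1 and C8? At 96% of the stretch of the path in which the bonds change, the electronic energy at B3LYP-D3(BJ)/def2-SVP in the gas phase is 15.6 kcal/mol below the complex of the two partners, with C7-C3 at 1.61 Å (bond order 0.90), S1-C8 at 2.05 Å (0.90). At 96% of that stretch the path is not yet at its end: the energy there lies 13.6 kcal/mol above the minimum at the product end of the path. The calculation gives a reaction energy that comes to -29.2 kcal/mol in electronic energy between the minima at the two ends of the path at B3LYP-D3(BJ)/def2-SVP in the gas phase. B3LYP-D3(BJ)/def2-SVP puts this step's reaction energy too high: on the same geometries ωB97M-V/def2-TZVP gives -40.0 kcal/mol.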